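How does the acetyl group cross from one nitrogen to the other in `C[C:7](=O)[N:5](C)/[C:4](C)=[N:3]/c1cccc(F)c1>>C[C:7](=O)[N:3](c1cccc(F)c1)/[C:4](C)=[N:5]/C`? To the forecaster, that was the first question on seeing the structures.

As drawn, from left to right, this step is a 1,3-shift of an acyl group between the two nitrogens of an amidine.

In the reactant, the acetyl carbon C7 is bonded to N5, which also bears a methyl group. C4 carries a methyl group of its own and is double-bonded to N3, which bears the fluorophenyl ring. On the product side, C7 sits on N3, and C4 is double-bonded to N5. C7-N3 forms and C7-N5 breaks in the same step, while N5-C4 rises to a double bond and C4-N3 drops to a single bond.

The forecaster reasoned that C7 should never come free. It pictured one cyclic transfer through C7, N5, C4 and N3, with C7 pyramidalised and partly bonded to both nitrogens. It expected the tight cyclic path and the lost amide conjugation of the carbonyl to push the barrier up. The forecaster argued that the amidine framework kept N3 in place, and that the carbonyl oxygen could still spread charge, so the climb should stay within bounds. It thought the aryl ring with its meta fluorine should make N3 a weaker nucleophile, which should add somewhat to the barrier. The forecaster expected the two sides to lie close in energy, perhaps with the product slightly above, since the acetyl group would end up on the less electron-rich nitrogen. From that it inferred a nearly symmetric ring and a central transition state. The forecaster concluded with one figure for the barrier, one length for each of the two bonds, and that central transition state.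

Now the height of the climb. Unless something else is named, an energy here is an electronic energy at B3LYP-D3(BJ)/def2-SVP in the gas phase, and a barrier is counted from the reactant at its lowest located minimum. The calculation first offers a barrier in electronic energy above the reactant at its lowest located minimum at B3LYP/6-31G(d)//B3LYP-D3(BJ)/def2-SVP in the gas phase that comes to 30.9 kcal/mol. Next stands a barrier in electronic energy above the reactant at its lowest located minimum at M06-2X/6-311+G(d,p)//B3LYP-D3(BJ)/def2-SVP in the gas phase that comes to 32.8 kcal/mol. Beside it comes a barrier in electronic energy above the reactant at its lowest located minimum at ωB97X-D/def2-SVP//B3LYP-D3(BJ)/def2-SVP in the gas phase that comes to 30.4 kcal/mol. Then comes a barrier in electronic energy above the reactant at its lowest located minimum at B3LYP-D3(BJ)/def2-SVP in the gas phase that comes to 30.2 kcal/mol. The blind forecast of 28.0 kcal/mol for the barrier in electronic energy above the reactant at its lowest located minimum at B3LYP-D3(BJ)/def2-SVP in the gas phase was 2.2 kcal/mol too low.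

Solvent enters next. Going from the gas phase to the SMD (solvation model based on density) continuum model of toluene at B3LYP-D3(BJ)/def2-SVP, in electronic energy, lowers the barrier, counted from the reactant at its lowest located minimum, by 1.6 kcal/mol. Going from the gas phase to the SMD (solvation model based on density) continuum model of acetonitrile at B3LYP-D3(BJ)/def2-SVP, in electronic energy, lowers the barrier, counted from the reactant at its lowest located minimum, by 2.8 kcal/mol. The two sides of the step compare through a reaction energy in electronic energy between the separate, relaxed molecules of the two sides at B3LYP-D3(BJ)/def2-SVP in the gas phase that comes to 6.3 kcal/mol. At this level, the product lies further above the reactant than the forecaster expected.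

Now the geometry of the crossing. Take the breaking bond: the optimised structures have C7-N5 at 1.42 Å at the reactant end of the path, then C7-N5 at 1.76 Å at the transition state. The forecast of 1.90 Å for C7-N5 was 0.14 Å too long, which counts as a hit. The new bond ends the path as C7-N3 at 1.40 Å at the product end of the path. Between the two ends stands C7-N3 at 1.69 Å at the transition state. The forecast of 1.95 Å for C7-N3 was 0.26 Å too long. C7-N5 at the transition state, 1.76 Å, is longer than C7-N3, 1.69 Å.

The bonding can be read as well. The charges are IAO charges and the bond orders are of Wiberg's kind, in the IAO basis. The two bonds to C7 come to a C7-N3 bond order of 0.61 at the transition state and a C7-N5 bond order of 0.54. The two bonds of the amidine carbon stand at an N5-C4 bond order of 1.49 and a C4-N3 bond order of 1.32. C7-N3 has covered 53% of the way to its product bond order, and C7-N5 has covered 52% of the way to its product bond order. On average the two forming and breaking bonds stand at 53% of their change in bond order. As for the look of the whole crossing, the blind forecast that the transition state would be central holds: the saddle point is central.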